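In `Brc1ccc(-c2cccc[c:1]2[N+:9]#[C-:2])cc1>>Brc1ccc(-c2cccc[c:1]2[C:2]#[N:9])cc1` the bond to be made is C1-C2 and the bond to be broken is C1-N9. The step drawn here, read from left to right, is a rearrangement of an isocyanide to a nitrile. The reactant is a biphenyl: two six-membered carbon rings joined by a single carbon-carbon bond. One of these rings carries a bromine atom para to that bond between the rings, and none of its atoms bears a reaction label. The other ring holds C1, which stands directly next to the ring carbon bearing the bromophenyl group, so the isocyano group on C1 lies ortho to the bromophenyl ring. The four remaining carbons of this ring each bear a hydrogen atom. C1 has three neighbours in the reactant: two carbons of its own ring and the nitrogen N9. N9 has two neighbours, C1 and the terminal carbon C2, and a triple bond joins it to C2. As drawn, N9 carries a formal positive charge and C2 a formal negative charge, and C2 has N9 as its sole neighbour. C1 is the atom common to both bonds that change, and the other ends of those bonds are the two atoms of the isocyano group. The triple bond between C2 and N9 is drawn on both sides of the arrow, and the bromine atom and the bond between the rings are also the same on both sides. New in the product is the bond C1-C2: C1 now bears C2, C2 bears a terminal N9, and the resulting cyano group carries no formal charges. In this class one molecule passes through the saddle point; level, geometries and harmonic frequencies: B3LYP-D3(BJ)/def2-SVP, gas phase; both barriers count from the reactant at its lowest located minimum. Vibrations keep half a quantum each even at absolute zero: the zero-point energy; its change on the way to the saddle point goes into the barrier. A correction of -1.6 kcal/mol leads from 42.1 kcal/mol in electronic energy to 40.5 kcal/mol with zero-point energy. Over 192 counted reactions of the class: a median of -1.6 kcal/mol, -1.8 kcal/mol to -1.6 kcal/mol for four in five. Among these reactions a correction of -1.6 kcal/mol brought the electronic barrier to the one with zero-point energy, within a margin of 0.2 kcal/mol, in at least four cases in five. For this reaction the median correction gives 40.5 kcal/mol, the computed barrier 40.5 kcal/mol: a gap of 0.0 kcal/mol, inside the margin.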